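`C/C(c1ccccn1)=[C:2]1\[CH2:3][C:4](=O)[O:5]1>>CC(c1ccccn1)=[C:2]=[CH2:3].O=[C:4]=[O:5]`

`C/C(c1ccncc1)=[C:2]1\[CH2:3][C:4](=O)[O:5]1>>CC(c1ccncc1)=[C:2]=[CH2:3].O=[C:4]=[O:5]`

As drawn, from left to right, either reaction is a loss of carbon dioxide from a 4-alkylidene beta-lactone to an allene.

One thing separates the two drawings: the point at which the pyridine ring is attached. In the 2-pyridyl member the link leaves from the ring carbon right beside the ring nitrogen; in the 4-pyridyl member it leaves from the ring carbon straight across from that nitrogen. Each starting material is built on a four-membered lactone ring with a carbon-carbon double bond pointing out of it. Going round that ring, we meet C2, the methylene carbon C3, the carbonyl carbon C4 and the ring oxygen O5, which closes back onto C2. Outside the ring, C2 is double-bonded to a carbon carrying a methyl group and the pyridyl group. The changed group therefore sits next to C2, a reacting atom, and the ring nitrogen is itself no reacting atom. In both reactions two bonds break and none forms: C3-C4 breaks and O5-C2 breaks. C3-C2 rises to a double bond, and C4-O5 rises to a double bond. One product is the allene, with C3 as its methylene end and the methyl and pyridyl groups on its other end. The other product is carbon dioxide, built around C4.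

Both media are asked on one set of geometries, optimised in the gas phase; the two barriers have one kind of zero: the reactant at its lowest located minimum; at 1.0 kcal/mol or less a gap counts as too close to call; electronic energy and the level B3LYP-D3(BJ)/def2-SVP hold for every barrier here.

In the gas phase the calculation gives 47.8 kcal/mol for the 2-pyridyl member and 49.7 kcal/mol for the 4-pyridyl member: the two lie 1.9 kcal/mol apart, and the 2-pyridyl member has the lower barrier.

In a conductor-like polarizable continuum model of acetonitrile the barrier is 45.4 kcal/mol for the 2-pyridyl member and 46.8 kcal/mol for the 4-pyridyl member: the two lie 1.4 kcal/mol apart, and the 2-pyridyl member has the lower barrier.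

Between the gas phase and the conductor-like model of acetonitrile the two barriers move by -2.4 kcal/mol (the 2-pyridyl member) and -2.9 kcal/mol (the 4-pyridyl member); the 4-pyridyl member's barrier less the 2-pyridyl member's makes a gap of +1.9 kcal/mol before the change and of +1.4 kcal/mol after, a move of 0.5 kcal/mol.

Among 48 counted pairs that 48 reactions of the class form, barriers move by 2.4 kcal/mol in the median, gaps by 1.3 kcal/mol, each taken without its sign; in eight of ten pairs the gap moves by 2.5 kcal/mol at most; among the 35 pairs with a called gap in the gas phase the order is the same in the conductor-like model of acetonitrile for 31, the other way round for 1 and too close to call for 3; this pair is one of those counted.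

If a further pair of this class is in question, take the gap in the gas phase as the estimate of the gap in the conductor-like model of acetonitrile, usually to within 2.5 kcal/mol; a single barrier moves further, though by less than twice as much: 2.4 kcal/mol in the median against 1.3 kcal/mol; these numbers are on the change of medium alone, not on how true the continuum model is.

Worked on this pair: a move of 0.5 kcal/mol, within the 2.5 kcal/mol that eight of ten keep; the pair's order holds: the 2-pyridyl member has the lower barrier in the gas phase and in the conductor-like model of acetonitrile.

How often such an estimate holds was counted on some computed cases of the class; for further cases it may hold less often.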